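`COC(=O)[C@@H]1[C@@H]([N+](=O)[O-])[C@H:9]2[CH:3]=[N:1][C@:7]1(C)[N:4]=[N:2]2`

In the reactant as drawn, a methyl group sits on C7 and a hydrogen on C9, the two bridgehead carbons, while the ring carbon next to C7 carries the methyl ester group and the ring carbon next to C9 carries the nitro group: `COC(=O)[C@@H]1[C@@H]([N+](=O)[O-])[C@H:9]2[CH:3]=[N:1][C@:7]1(C)[N:4]=[N:2]2>>COC(=O)[C@@H]1[C@@H]([N+](=O)[O-])[CH:9]=[CH:3][N:1]=[C:7]1C.[N:2]#[N:4]`.

As drawn, from left to right, this step is a retro-Diels-Alder loss of dinitrogen from the bridged adduct of an azine and an alkene or allene.

The reactant is one bridged bicycle built from six-membered rings. Three bridges of two atoms each join C7 to C9: N4-N2, drawn as a double bond; C3-N1, also drawn as a double bond; and the pair of carbons bearing the ester and nitro groups. C7 is bonded to two nitrogens, N1 and N4, and C9 is bonded to one, N2, and to C3. The product side holds two molecules. One is dinitrogen, built from N2 and N4, with N4-N2 drawn as a triple bond. The other is a single six-membered ring containing one nitrogen. C7-N4 and N2-C9 break, and these two bonds are gone from the product side. C7-N1 rises to a double bond, C9-C3 rises to a double bond, and C3-N1 drops to a single bond.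

Geometries, harmonic frequencies and energies are all computed at B3LYP-D3(BJ)/def2-SVP in the gas phase; a reaction energy here is the product side's energy less the reactant side's, taken between the separate, relaxed molecules of the two sides; throughout this class one molecule becomes two. This step has an electronic reaction energy of -34.6 kcal/mol; with zero-point energy it stands at -38.6 kcal/mol: a correction of -4.0 kcal/mol. The correction is a change in zero-point energy, the energy that every vibration keeps even at absolute zero: two molecules made from one have fewer vibrations together than the one had. Over 8,144 computed steps of every class in which one molecule becomes two (up to 24 non-hydrogen atoms), around a median of -3.8 kcal/mol, four in five of the corrections lie from -5.0 kcal/mol to -2.4 kcal/mol; a step of an unknown class can go by this: take 3.8 kcal/mol off its electronic reaction energy, give or take 1.4 kcal/mol. Within the class, over 538 counted steps, the correction has its median at -4.1 kcal/mol; -4.4 kcal/mol to -3.8 kcal/mol holds four of five; this step lies inside that range. The finer rule puts the reaction energy with zero-point energy of a further step of the class at its electronic reaction energy less 4.1 kcal/mol, margin 0.3 kcal/mol, as far as that range reaches from the median; neither margin says how accurate a reaction energy is at this level: each measures the spread of the correction. Worked on this step, the rule by the count of molecules gives -38.4 kcal/mol; computed: -38.6 kcal/mol; 0.2 kcal/mol apart, inside the count's margin of 1.4 kcal/mol. The class's rule, worked likewise: -34.6 kcal/mol less 4.1 kcal/mol gives -38.7 kcal/mol, 0.1 kcal/mol from the computed -38.6 kcal/mol, inside the class's margin of 0.3 kcal/mol; here the class's rule comes nearer.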